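The bonds to be made and broken in `[H]/[N:1]=[CH:6]/[CH2:2][C:5](C)(N)[OH:4]>>C[C:5](N)=[O:4].[NH2:1][CH:6]=[CH2:2]` are these: N1-H4 forms, while O4-H4 and C5-C2 break. The steps of its class are taken from two public data sets and computed anew: those in which the same pattern of bonds between the same elements forms, breaks and changes in order. The one reactant, `[H]/[N:1]=[CH:6]/[CH2:2][C:5](C)(N)[OH:4]`, is an open chain with all atoms drawn uncharged. C5 is a saturated carbon bearing four groups: a methyl group, an amino group, the hydroxyl group made up of O4 and H4, and the methylene carbon C2. C2 bears two hydrogens and links C5 to C6. C6 bears one hydrogen and is joined by a double bond to N1, the imine nitrogen, which bears one hydrogen of its own. Along the chain, three carbons, C5, C2 and C6, lie between O4 and N1. The methyl group and the amino group on C5 are outside the reacting atoms, and both stay on C5. At the saddle point the reacting atoms form a ring of six atoms, running H4, O4, C5, C2, C6, N1 and back to H4. The reaction turns one molecule into two, and all these changes belong to the same step. The drawn structures name the bonds that change and leave their sequence open, and no sequence is claimed here. C5-C2 is lost, and the fragment holding C5 is the amide `C[C:5](N)=[O:4]`: C5-O4 rises to a double bond, and O4 bears no hydrogen. The fragment holding C2 is the enamine `[NH2:1][CH:6]=[CH2:2]`: C2-C6 rises to a double bond, C6-N1 drops to a single bond, and N1 bears the former H4 beside its original hydrogen. Both barriers are electronic energies in the gas phase, counted from the minimum at the reactant end of the path, on geometries from B3LYP-D3(BJ)/def2-SVP. This step's barrier reads 28.3 kcal/mol at M06-2X/def2-TZVP and 29.1 kcal/mol at ωB97M-V/def2-TZVP, a move by +0.8 kcal/mol. Eight of ten of the 31 steps of its class computed alike show a move between -0.1 kcal/mol and +1.4 kcal/mol, with a median of +0.5 kcal/mol: this step lies inside that span. The class's median move, +0.5 kcal/mol, is small: what counts on a next step of this class computed alike is the allowance: the barrier at M06-2X/def2-TZVP with the median added came within 0.9 kcal/mol of the barrier at ωB97M-V/def2-TZVP in eight of ten or more of these steps. This step's own sum, 28.8 kcal/mol, misses its barrier at ωB97M-V/def2-TZVP by 0.3 kcal/mol: within the allowance; taken as it is, the barrier at M06-2X/def2-TZVP misses that at ωB97M-V/def2-TZVP by 0.8 kcal/mol; this step is one of the 31 steps counted.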